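In the substrate `O=C(Nc1cc2ccccc2[n:2]c1)c1cccc(Cl)c1O`, the ring nitrogen N2 carries no hydrogen and no substituent. One of its neighbours is a ring-fusion carbon. The other is a ring carbon bearing one hydrogen, and next to that carbon sits the carbon that carries the amide nitrogen. The amide group leads on to a benzene ring bearing a hydroxyl group and a chlorine. In the bromoethane `C[CH2:9][Br:1]`, C9 carries a methyl group and Br1. The products are `C[CH2:9][n+:2]1cc(NC(=O)c2cccc(Cl)c2O)cc2ccccc21` and `[Br-:1]`. N2 bears a formal positive charge in the first of these, and bromine leaves as the anion. N2-C9 forms and C9-Br1 breaks.

Read left to right, the step is a displacement of halide from an alkyl halide by the ring nitrogen of a pyridine-type heteroarene.

Before I quote a barrier for this step to anyone, I want to know which barrier I am quoting. How high is the saddle point? How many correct numbers can that one saddle point carry?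

For a first figure, barriers are measured from the separated molecules and given as gas-phase electronic energy, unless said otherwise. Geometries and energies come from OrbMol v2, a neural network potential. For the substrate and the bromoethane, the calculation arrives at a barrier that comes to 28.4 kcal/mol above the separated molecules, in electronic energy. Only one starting conformer was followed.

Now change the kind of energy. What does the same saddle point read in free energy? The barrier, counted from the separated molecules, rises by 13.6 kcal/mol when free energy (298 K, 1 atm, low modes after Grimme) takes the place of electronic energy. Most of that rise is the price of joining two freely moving molecules into one. The figure then stands at a barrier that comes to 42.0 kcal/mol above the separated molecules, in free energy. The low-mode treatment named there places each vibration's entropy between that of a harmonic oscillator and that of a free rotor, nearer the rotor the softer the vibration, while zero-point energy and enthalpy stay harmonic.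

The other choice is the zero. Does the count begin with the two molecules apart, or with the two partners in contact? Back in electronic energy, the second choice gives a barrier that comes to 31.7 kcal/mol above the complex of the two partners, in electronic energy. Counted from the complex of the two partners the barrier in electronic energy is 3.3 kcal/mol higher than counted from the separated molecules. In free energy, the same choice gives a barrier that comes to 34.3 kcal/mol above the complex of the two partners, in free energy. The potential was fitted to reproduce ωB97M-V/def2-TZVPD.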